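Here is today's reaction, as drawn: `CC(C)C[C:8](=[O:9])[CH:6]=[C:10]=[O:1].C[C:5]#[C:4]C>>CC(C)C[c:8]1[o:9][c:5](C)[c:4](C)[c:10](=[O:1])[cH:6]1`. Which groups sit on the reacting atoms? Start with the left-hand partner. C8 carries the isobutyl group and a double bond to O9, so you are looking at a carbonyl group. Next to C8 stands C6, which bears one hydrogen and is doubly bonded to C10. C10 in turn is doubly bonded to O1, so C6, C10 and O1 make up a ketene unit, with the carbonyl group attached at C6. Now the other partner. What does it bring? C5 and C4 share a triple bond, and each carries one methyl group, so this alkyne reads the same from either end.

Go to the right-hand side and trace the atoms. Where does O9 end up? It is bonded to C5. And C10? It is bonded to C4. So O9-C5 forms and C10-C4 forms: two new bonds, and they tie the chain O9, C8, C6, C10 to the alkyne carbons. Count round the ring of the product as drawn: one oxygen and five carbons, a six-membered ring. What has become of the old multiple bonds? O9-C8 drops to a single bond, and O9 is now the ring oxygen. C8-C6 rises to a double bond. C6-C10 drops to a single bond, and C10 is a carbonyl carbon with O1 outside the ring. C5-C4, drawn triple in the alkyne, is drawn double in the product. Does anything leave? No: every atom of both partners stands in the product, and the isobutyl group and both methyl groups remain on C8, C5 and C4. How high is the pass on the way to this product?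

Each number in a solvent rests on single points at the gas-phase geometries, in electronic energy at B3LYP-D3(BJ)/def2-SVP, and is set against the gas phase; the barrier is counted from the complex of the two partners; up to 0.5 kcal/mol counts as about the same. The calculation finds a barrier of 20.8 kcal/mol in the gas phase. For acetonitrile, the conductor-like model raises the barrier by 0.7 kcal/mol; SMD raises it by 0.8 kcal/mol. For toluene, the conductor-like model raises the barrier by 0.3 kcal/mol; SMD lowers it by 0.1 kcal/mol: both count as about the same as in the gas phase. Between the two solvents in the conductor-like model the barrier differs by 0.4 kcal/mol, which counts as about the same. Charges are IAO charges. The labelled atoms are the oxygens O9 and O1, the carbons C8, C6 and C10 of the left-hand partner and the alkyne carbons C5 and C4; at them O9-C5 and C10-C4 form, O9-C8 and C6-C10 drop to single bonds, C8-C6 rises to a double bond, and C5-C4 goes from drawn triple to drawn double. At the transition state the labelled atoms bear about as much charge, signs aside, as at the reactant end of the path. Take 100 steps computed alike whose labelled atoms bear about as much charge, signs aside, at the transition state: acetonitrile in the conductor-like model lowers the barrier in 46 of them, leaves it about the same in 36 and raises it in 18; this step is among the 18 with the higher barrier; in SMD acetonitrile raises this step's barrier.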